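Student: If I quote a barrier for this hydrogen shuffle, how far does the number depend on the level named beside it?

Tutor: Start with the bonds, read from the labelled reaction `C=C([C:1](C)=[O:6])[CH:2](N)[OH:7]>>C=C([CH:1](C)[OH:6])[C:2](N)=[O:7]`. Two bonds form, C1-H2 and O6-H7. Two bonds break, C2-H2 and O7-H7. Alongside these, C1-O6 drops to a single bond, and C2-O7 rises to a double bond. In words: the carbon C2 in `C=C([C:1](C)=[O:6])[CH:2](N)[OH:7]` carries an amino group, a hydroxyl group and the hydrogen H2. It hands H2 to the ketone carbon C1, while the hydroxyl oxygen O7 hands H7 to the ketone oxygen O6. What was a ketone ends as an alcohol, and what was a carbon bearing hydroxyl and amino groups ends as the amide `C=C([C:2](N)=[O:7])[CH:1](C)[OH:6]`. Both C1 and C2 hang on the same alkene carbon, which keeps its methylene end on both sides of the arrow.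

At the saddle point the reacting atoms form a ring of six atoms, running through C1, H2, C2, O7, H7 and O6. The saddle point and the minima on both sides of it were optimised at B3LYP-D3(BJ)/def2-SVP; every other level named below is a single point on those geometries.

Now your question splits into smaller ones. How high is the climb to that ring? What does the dispersion term do to it? What does a change of level do to it? To speak of energies we need a convention: what follows is electronic energy at B3LYP-D3(BJ)/def2-SVP in the gas phase wherever nothing else is named, with each barrier counted from the minimum at the reactant end of the path.

Take the shifts to begin with. For the dispersion term, at B3LYP-D3(BJ)/def2-SVP, in electronic energy, the D3(BJ) dispersion term lowers the barrier, counted from the minimum at the reactant end of the path, by 1.5 kcal/mol. For the remaining level, set against B3LYP-D3(BJ)/def2-SVP, ωB97M-V/def2-TZVP//B3LYP-D3(BJ)/def2-SVP raises the barrier, counted from the minimum at the reactant end of the path, by 6.3 kcal/mol, both in electronic energy in the gas phase.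

Then the barriers themselves, each with its level attached: on the geometries optimised at B3LYP-D3(BJ)/def2-SVP, the saddle point's and those of the minima on both sides, the barrier in electronic energy above the minimum at the reactant end of the path in the gas phase comes to 51.7 kcal/mol at B3LYP-D3(BJ)/def2-SVP, 53.2 kcal/mol at B3LYP/def2-SVP and 58.1 kcal/mol at ωB97M-V/def2-TZVP.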